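`C[O:5][C:7][CH2:4]F`

H4-C7 and H4-C4 are the bonds to be made and broken in `C[O:5][C:7][CH2:4]F>>C[O:5]/[CH:7]=[CH:4]\F`.

As drawn, from left to right, this step is a 1,2-shift of hydrogen in a singlet carbene.

What stands on the left? `C[O:5][C:7][CH2:4]F` is a carbene with its divalent centre at C7, which bears a methoxy group through O5 and no hydrogen as drawn. The neighbouring atom C4 is a saturated carbon with a fluorine and two hydrogens, and H4 is one of these two.

What stands on the right? `CO/C=C\F` is an enol ether, an alkene with the methoxy group at one end and the fluorine at the other, both drawn on the same side of the double bond.

Which atom gives up a hydrogen, and which one takes it? H4-C4 breaks and H4-C7 forms, with H4 passing from C4 to C7. Each of the two carbons ends up carrying one hydrogen.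

What becomes of the link between the two carbons? C4-C7 rises to a double bond.

In this class one molecule becomes another; for both reaction energies the reactant side's energy is taken off the product side's: a difference between the reactant and the product, each at its lowest located minimum; everything here is at B3LYP-D3(BJ)/def2-SVP in the gas phase, the geometries and harmonic frequencies too; free energies are for ideal gases at 298.15 K, each species at 1 atm. The electronic reaction energy of this step, -46.2 kcal/mol, becomes -44.9 kcal/mol in free energy: the correction amounts to +1.3 kcal/mol. Across all classes, over 14,077 computed steps in which one molecule becomes another (none larger than 26 non-hydrogen atoms), around a median of 0.0 kcal/mol, four in five of the corrections lie from -1.7 kcal/mol to +2.8 kcal/mol; for any such step of a class not counted here the electronic reaction energy stands as the estimate; margin 2.8 kcal/mol. For the 117 steps counted in this class alone the correction has a median of +1.7 kcal/mol and spans +0.3 kcal/mol to +2.8 kcal/mol in four cases of five; this step's own correction lies inside that range. On a further step of the class the estimate of the reaction energy in free energy is its electronic reaction energy plus 1.7 kcal/mol, give or take 1.4 kcal/mol, that range's farthest reach from its median; the two margins come from how far the corrections scatter; the error of the level itself is in neither. This step by the coarser rule: -46.2 kcal/mol unchanged, against -44.9 kcal/mol from the calculation, a gap of 1.3 kcal/mol, inside that rule's margin of 2.8 kcal/mol. The class's rule on this step: -46.2 kcal/mol plus 1.7 kcal/mol gives -44.5 kcal/mol, 0.4 kcal/mol from the computed -44.9 kcal/mol, inside the class's margin of 1.4 kcal/mol; the nearer estimate is the class's.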